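We start with what the board shows: `C/[CH:1]=[CH:3]/[CH:9]=[CH:6]/Cl.CCOC(=O)C[CH:7]=[O:2]>>CCOC(=O)C[C@@H:7]1[C@H:1](C)[CH:3]=[CH:9][C@H:6](Cl)[O:2]1`. C1 carries a methyl group and C6 carries a chlorine atom, and these two carbons are the ends of the diene chain. C7 is the aldehyde carbon, double-bonded to O2, and a methylene group links C7 to the ester group.

The step drawn here, read from left to right, is a hetero-Diels-Alder reaction of a diene with a heterodienophile.

Let us read the changes off the drawing. C1-C7 forms and C6-O2 forms, so the product holds a ring of six atoms that contains O2. C1-C3 drops to a single bond, C9-C6 drops to a single bond, C7-O2 drops to a single bond, and C3-C9 rises to a double bond.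

At the saddle point the reacting atoms form a ring of six atoms, and its shape is endo. That saddle point and the minima on both sides were optimised at B3LYP-D3(BJ)/def2-SVP in gas phase, and every other level we discuss is a single point on those geometries. So we have three questions for the board. How high is the barrier at the geometry's own level? What do the other levels give for these same structures? And how far does each of them lie from the geometry's own value?

What follows is electronic energy at B3LYP-D3(BJ)/def2-SVP in the gas phase, with each barrier counted from the separated molecules, wherever nothing else is named. For this step, the calculation gives a 19.7 kcal/mol barrier at B3LYP-D3(BJ)/def2-SVP in the gas phase, in electronic energy, above the separated molecules. Our first single point yields a 24.0 kcal/mol barrier at M06-2X/6-311+G(d,p)//B3LYP-D3(BJ)/def2-SVP in the gas phase, in electronic energy, above the separated molecules. From the second comes a 20.7 kcal/mol barrier at PBE0-D3(BJ)/def2-TZVP//B3LYP-D3(BJ)/def2-SVP in the gas phase, in electronic energy, above the separated molecules. The third leaves us with a 25.0 kcal/mol barrier at ωB97M-V/def2-TZVP//B3LYP-D3(BJ)/def2-SVP in the gas phase, in electronic energy, above the separated molecules.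

Now the reaction energies, taken in the same order. The step as a whole has a -30.6 kcal/mol reaction energy at B3LYP-D3(BJ)/def2-SVP in the gas phase, in electronic energy, between the separate, relaxed molecules of the two sides. The first single point yields a -32.8 kcal/mol reaction energy at M06-2X/6-311+G(d,p)//B3LYP-D3(BJ)/def2-SVP in the gas phase, in electronic energy, between the separate, relaxed molecules of the two sides. The second yields a -31.4 kcal/mol reaction energy at PBE0-D3(BJ)/def2-TZVP//B3LYP-D3(BJ)/def2-SVP in the gas phase, in electronic energy, between the separate, relaxed molecules of the two sides. The third yields a -30.4 kcal/mol reaction energy at ωB97M-V/def2-TZVP//B3LYP-D3(BJ)/def2-SVP in the gas phase, in electronic energy, between the separate, relaxed molecules of the two sides.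

That brings us back to the barrier and to our last question, level by level. Going from B3LYP-D3(BJ)/def2-SVP to M06-2X/6-311+G(d,p)//B3LYP-D3(BJ)/def2-SVP, in electronic energy in the gas phase, raises the barrier, counted from the separated molecules, by 4.3 kcal/mol. Going from B3LYP-D3(BJ)/def2-SVP to PBE0-D3(BJ)/def2-TZVP//B3LYP-D3(BJ)/def2-SVP, in electronic energy in the gas phase, moves the barrier, counted from the separated molecules, by 1.0 kcal/mol: the two values count as about the same. Going from B3LYP-D3(BJ)/def2-SVP to ωB97M-V/def2-TZVP//B3LYP-D3(BJ)/def2-SVP, in electronic energy in the gas phase, raises the barrier, counted from the separated molecules, by 5.3 kcal/mol.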